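Looking at the step below, which hydrogen sits closer to its new oxygen at the transition state, and how high is that saddle point?

`CNC(=O)[C@@H]1CC[C@H](c2ccc(OCc3ccccc3F)cc2)[N@@H+:5]1[C@](Oc1ccccc1)(OC(C)(C)C)[O-:6].c1ccc[c:10]([nH:1]1)=[O:9]>>c1(OCc2c(F)cccc2)ccc(cc1)[C@H]1CC[C@@H](C(NC)=O)[N:5]1[C@](Oc1ccccc1)(OC(C)(C)C)[OH:6].c1c[c:10]([OH:9])[n:1]cc1`

In kind, the step is a proton relay by way of 2-pyridone which converts a zwitterionic tetrahedral adduct into the neutral form.

Reading the left side of the drawing: the substrate has the ring nitrogen N5, which carries H5 and a formal plus charge. The carbon on N5 outside the ring bears O6 with a formal minus charge, a phenoxy group and a tert-butoxy group. The two ring carbons beside N5 bear a methylamide group and an aryl group with a fluorobenzyl ether. The pyridone holds H1 on N1, and its O9 is double-bonded to C10.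

On the right side, N5 and O6 have lost their formal charges, O6 carries the former H1, and O9 carries the former H5. So two bonds form, O6-H1 and H5-O9, and two break, N5-H5 and N1-H1. O9-C10 falls to a single bond. The substrate gives up H5 and takes up H1, and the pyridone gives up H1 and takes up H5.

That leaves open questions. Is each hydrogen at the saddle point nearer its old atom or its new one? Which of the new bonds to oxygen is shorter there, and which of the old bonds to nitrogen is longer?

For reference, the old bonds have N5-H5 at 1.05 Å at the reactant end and N1-H1 measuring 1.05 Å at the reactant end. The new bonds have O6-H1 measuring 1.00 Å at the product end of the path and H5-O9 measuring 1.00 Å at the product end of the path.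

Now the saddle point itself. O6-H1 in the transition state, 1.14 Å, is shorter than H5-O9, 1.43 Å. N1-H1 at the transition state, 1.36 Å, is longer than N5-H5, 1.12 Å.

Next, how far has each bond changed? A note for later: GFN2-xTB gave the Wiberg bond orders. The new bonds to oxygen show a bond order of 0.51 for O6-H1 in the transition structure and a bond order of 0.23 for H5-O9. The old bonds to nitrogen show a bond order of 0.65 for N5-H5 and a bond order of 0.35 for N1-H1. In the pyridone, the carbon-oxygen link has a bond order of 1.38 for O9-C10.

Then the energies. For all of them: energies are gas-phase free energy (low modes after Grimme, at 298 K and 1 atm), measured from the minimum on the reactant side, where nothing else is named; at the reactant end the molecules form one complex. Structures and energies were obtained with the neural network potential OrbMol v2.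

How high is the saddle point? The calculation shows a 2.0 kcal/mol barrier for this step. And where does the step come out? It has a -1.0 kcal/mol reaction energy, between the two end minima, the products staying together as one complex. The path began from one initial conformer. The potential imitates ωB97M-V in def2-TZVPD. The energy of the saddle point was lowered by three tenths of a kcal/mol, a correction fitted to DFT on steps of this kind.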